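`Fc1ccccc1C[S@@H+:5][SiH2-:1]`

Both reactions move one hydrogen between the same two atoms. Each reactant has a sulfur atom, S5, that bears a positive formal charge and the hydrogen H5. S5 is bonded to a silicon atom, Si1, that bears a negative formal charge and two hydrogens of its own. In both, a methylene group links S5 to a fluorinated benzene ring. With labels on the reacting atoms, the 2-fluorophenyl member is drawn as `Fc1ccccc1C[S@@H+:5][SiH2-:1]>>Fc1ccccc1C[S:5][SiH3:1]`, and the 4-fluorophenyl member as `Fc1ccc(C[S@H+:5][SiH2-:1])cc1>>Fc1ccc(C[S:5][SiH3:1])cc1`. In each, H5 passes from S5 to Si1: the Si1-H5 bond forms, the S5-H5 bond breaks, and both formal charges are gone from the drawn product.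

What differs is the place of one fluorine atom. In the 2-fluorophenyl member it stands on the ring carbon next to the one that bears the methylene group. In the 4-fluorophenyl member it stands on the ring carbon opposite that one. In neither member does the fluorine sit on an atom that gains or loses a bond, or on a neighbour of such an atom: the whole ring lies beyond the methylene group. Does a fluorine moved around the ring reach the barrier of a hydrogen shift at the other end of the chain? If so, in which direction, and by how much? And how do the two bonds stand at each transition state?

What follows is electronic energy at ωB97M-V/def2-TZVP on geometries from B3LYP-D3(BJ)/def2-SVP in the gas phase, with each barrier counted from the reactant at its lowest located minimum, wherever nothing else is named. Going from the 4-fluorophenyl member to the 2-fluorophenyl member raises the barrier in electronic energy above the reactant at its lowest located minimum at ωB97M-V/def2-TZVP//B3LYP-D3(BJ)/def2-SVP in the gas phase by 1.9 kcal/mol, from 19.2 kcal/mol to 21.1 kcal/mol.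

Now the two transition states. By bond order is meant the Wiberg bond order in the IAO basis, by charge the IAO charge, at B3LYP-D3(BJ)/def2-SVP. The ring hangs on S5 through the methylene group. The bond to ask about next is S5-H5, and then Si1-H5 at the silicon end. How far has each of them come, and what charges do S5 and H5 bear? The two members are about the same in the share of its change in bond order that Si1-H5 has made, the share of its change in bond order that S5-H5 has made, the charge on S5 and the charge on H5, all at the transition state. The balance between the two bonds within each member comes next. At the transition state of the 2-fluorophenyl member, Si1-H5 and S5-H5 are about equally far along, and Si1-H5 and S5-H5 are about equally far along at the transition state of the 4-fluorophenyl member. Along the path, the transition state is central in both members.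

One reacting atom remains, the silicon that receives H5. The two transition states show Si1 with a charge of 0.18 e at the transition state of the 2-fluorophenyl member and Si1 with a charge of 0.16 e at the transition state of the 4-fluorophenyl member.

The step ends in the neutral products `Fc1ccccc1C[S:5][SiH3:1]` and `Fc1ccc(C[S:5][SiH3:1])cc1`, with S5 and Si1 still joined and three hydrogens on Si1. Where the two paths end, the reaction energy in electronic energy between the reactant and the product, each at its lowest located minimum at ωB97M-V/def2-TZVP//B3LYP-D3(BJ)/def2-SVP in the gas phase for the 4-fluorophenyl member, -45.6 kcal/mol, is lower than that for the 2-fluorophenyl member, -44.4 kcal/mol. Finally, for the barriers, the barrier in electronic energy above the reactant at its lowest located minimum at B3LYP-D3(BJ)/def2-SVP in the gas phase for the 2-fluorophenyl member, 17.1 kcal/mol, is higher than that for the 4-fluorophenyl member, 15.9 kcal/mol.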